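The forecaster could see the structures, the bonds that change, the level and the medium. It could see no number of the calculation. The reaction as drawn is `C[C@H:5]1[CH:6]=[C:2](c2ccccc2F)[CH2:7][S:4]1(=O)=O>>C/[CH:5]=[CH:6]\[C:2](c1ccccc1F)=[CH2:7].O=[S:4]=O`.

As drawn, from left to right, this step is a cheletropic loss of sulfur dioxide from a 3-sulfolene to a diene.

What does the drawing show? The ring of the reactant has five atoms. It runs from S4 through C5, C6, C2 and C7 back to S4, and S4 bears two oxygens. C5 carries a methyl group, C2 carries the fluorophenyl group, and C7 is a methylene. C5-S4 and C7-S4 break. C6-C2 drops to a single bond, while C5-C6 and C2-C7 each rise to a double bond.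

What could be reasoned from this alone? The forecaster reasoned that the two carbon-sulfur bonds would break in a single concerted event. It thought that the electrons would reorganise in one cycle, and it reasoned that this cyclic shift would ease the barrier. The forecaster expected the fluorophenyl group to lend the saddle point a little stabilisation through conjugation with the emerging diene. The forecaster expected the methyl group to add a mild push toward ring opening. Both groups should lower the barrier somewhat.

The two breaking bonds were the next matter. The forecaster reasoned that a bond to the more substituted C5 would be the weaker. It reasoned that radical-like character at C5 would be better stabilised. It expected C5-S4 to stretch beyond C7-S4 at the saddle point. The forecaster judged that the diene would be substantially formed while the fragments would still be clearly bonded, and it concluded that the transition state would be central.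

How high is the climb? Energies are given in free energy (harmonic, 1 M) at B3LYP-D3(BJ)/def2-TZVP//B3LYP-D3(BJ)/def2-SVP in the gas phase, unless something else is named, and a barrier is counted from the minimum at the reactant end of the path. For this step the calculation gives a barrier of 26.3 kcal/mol in free energy (harmonic, 1 M) above the minimum at the reactant end of the path at B3LYP-D3(BJ)/def2-TZVP//B3LYP-D3(BJ)/def2-SVP in the gas phase. The blind forecast of 30.0 kcal/mol for the barrier in free energy (harmonic, 1 M) above the minimum at the reactant end of the path at B3LYP-D3(BJ)/def2-TZVP//B3LYP-D3(BJ)/def2-SVP in the gas phase lies 3.7 kcal/mol over the calculated value.

The step as a whole comes with a reaction energy of 5.0 kcal/mol in free energy (harmonic, 1 M) between the minima at the two ends of the path at B3LYP-D3(BJ)/def2-TZVP//B3LYP-D3(BJ)/def2-SVP in the gas phase.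

What happens to the bond at the methyl-bearing carbon? The path starts at a C5-S4 distance of 1.85 Å at the reactant end of the path and reaches a C5-S4 distance of 2.50 Å at the transition state. The forecast of 2.55 Å for C5-S4 is 0.05 Å longer than the calculated value and counts as a hit.

And the bond at the methylene? Here the path starts at a C7-S4 distance of 1.83 Å at the reactant end of the path and reaches a C7-S4 distance of 2.17 Å at the transition state. The forecast of 2.30 Å for C7-S4 is 0.13 Å longer than the calculated value and counts as a hit.

Set side by side, C5-S4 at the transition state, 2.50 Å, is longer than C7-S4, 2.17 Å.

The next question needs a measure of bonding. Bond orders are Wiberg bond orders in the IAO basis and charges are IAO charges, at B3LYP-D3(BJ)/def2-SVP. Three atoms can be followed by charge. The calculation has S4 with a charge of 1.90 e at the reactant end of the path, C5 with a charge of -0.28 e and C7 with a charge of -0.45 e. It then has S4 with a charge of 1.49 e at the transition state, C5 with a charge of -0.12 e and C7 with a charge of -0.35 e.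

How far have the bonds come? The two breaking bonds stand at a bond order of 0.25 for C5-S4 and a bond order of 0.43 for C7-S4. The carbon frame shows a bond order of 1.41 for C5-C6, a bond order of 1.29 for C2-C7 and a bond order of 1.44 for C6-C2. C5-S4 has made 66% of its change in bond order, and C7-S4 has made 45% of its change in bond order. The two breaking bonds have made 55% of their change in bond order on average. The path runs in one stage. The blind forecast that the transition state would be central holds: the saddle point is central. For steps of this kind the more reliable ωB97M-V/def2-TZVP puts the barrier about 10 kcal/mol higher than B3LYP-D3(BJ)/def2-TZVP does. For steps of this kind ωB97M-V/def2-TZVP puts the reaction energy about 6 kcal/mol higher than B3LYP-D3(BJ)/def2-TZVP does, which would make it about +11 kcal/mol in free energy for this step.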